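Bonds have to be made and broken in `C[Se@:4](=[O:8])[CH2:9][CH2:5]CC#N>>C[Se:4][OH:8].N#CC[CH:5]=[CH2:9]`. H5-O8 forms. H5-C5 breaks. C9-Se4 breaks. The step drawn here, read from left to right, is a selenoxide syn elimination.

The reactant is one open-chain molecule with the selenium atom Se4 near one end. As drawn, Se4 bears three groups: a methyl group, the oxygen O8, joined to it by a double bond, and the methylene carbon C9. The drawing also specifies the configuration at Se4, which makes it a stereocentre. From C9 the chain runs on to C5, a second methylene carbon, which carries H5 and one other hydrogen. Beyond C5 stand a third methylene group and the cyano group, which closes the chain. Read along the bonds of the reactant, H5 and O8 are the two ends of the sequence H5, C5, C9, Se4, O8. The bonds that change all lie within this sequence, and the methyl group on Se4 and the cyano group stand outside it.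

One molecule gives two. In the organic product, C5-C9 rises to a double bond: C9 is now a methylene end, and C5 bears one hydrogen and the methylene group that carries the cyano group. In the selenium product, Se4 keeps the methyl group and O8, now joined to it by a single bond, and O8 bears the former H5.

Barriers from the reactant at its lowest located minimum, in electronic energy, in the gas phase, on geometries optimised at B3LYP-D3(BJ)/def2-SVP. The barrier of this step: 18.8 kcal/mol at B3LYP/def2-SVP; 19.9 kcal/mol at B3LYP-D3(BJ)/def2-SVP; the move, +1.1 kcal/mol. That move has a median of +0.7 kcal/mol in its class (62 steps computed alike) and runs from +0.1 kcal/mol to +1.1 kcal/mol in eight of ten: this step lies at the upper edge of that span. The barrier at B3LYP/def2-SVP with the class's median added came within 0.6 kcal/mol of the barrier at B3LYP-D3(BJ)/def2-SVP in eight of ten or more of these steps: allow for as much on a next step of the class. For this step too the sum came within the allowance: 19.5 kcal/mol, 0.4 kcal/mol from its barrier at B3LYP-D3(BJ)/def2-SVP; with nothing added the two barriers lie 1.1 kcal/mol apart; this step is itself among the 62 steps counted. With the geometries unchanged, a better level, ωB97M-V/def2-TZVP, gives this step a barrier of 27.2 kcal/mol.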